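Which bonds change in the step `C[Si](C)(C)C/[C:8](=[CH:1]/[N-:5][N+:6]#[C:10]C)[CH3:9]>>C[Si](C)(C)C[C:8](/[CH:1]=[N:5]\[N:6]=[CH:10]\C)=[CH2:9]`, and how high is its barrier? C9 is a methyl carbon on C8, and H9 is one of its three hydrogens. C8 also carries a trimethylsilylmethyl group and is double-bonded to C1, which bears one hydrogen and N5. N5 carries the formal negative charge and N6 the formal positive charge. N6 is triply bonded to C10, and C10 bears a methyl group. The step drawn here, read from left to right, is a [1,6] shift of hydrogen from a methyl group, cis to the dipole on the far carbon of the vinyl group, to the nitrile carbon of an N-vinyl nitrile imine, giving an azine. This shift is one of two rival steps of this nitrile imine, and this calculation does not show it to beat the other, ring closure to a 4H-pyrazole. The H9-C9 bond breaks and the H9-C10 bond forms. C9-C8 rises to a double bond, C8-C1 drops to a single bond, and C1-N5 rises to a double bond. N6-C10 changes from a triple bond to a double bond. In the product, `[CH2:9]=[C:8](/[CH:1]=[N:5]\[N:6]=[CH:10]\C)C[Si](C)(C)C`, C9 is a methylene end, C10 bears the former H9 beside its methyl group, and the formal charges on N5 and N6 are gone. Gas phase, electronic energies, barriers from the reactant at its lowest located minimum; the geometries come from B3LYP-D3(BJ)/def2-SVP. At B3LYP-D3(BJ)/def2-SVP this step's barrier is 23.1 kcal/mol, at ωB97M-V/def2-TZVP 24.9 kcal/mol: a move by +1.8 kcal/mol. The moves of 99 steps computed alike in its class have the median +1.3 kcal/mol; between -0.2 kcal/mol and +2.3 kcal/mol fall eight of ten moves: this step lies inside that span. The class moves by +1.3 kcal/mol in the median, by less than its allowance; on a single step the median may help or not; take what B3LYP-D3(BJ)/def2-SVP gives for the barrier of a next step computed alike, add the class's median, and the result estimates the ωB97M-V/def2-TZVP barrier within an allowance of 1.5 kcal/mol: eight of ten or more of the steps counted came within the allowance. Before anything is added, this step's two barriers stand 1.8 kcal/mol apart; after the median is added the sum, 24.4 kcal/mol, stands 0.5 kcal/mol away, within the allowance. This step does not belong to the 99 steps counted.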